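Question: for the rearrangement `O=[C:4](O)[O:6][N:7]=[CH2:2]>>O=[C:4](O)[CH2:2][N:7]=[O:6]`, what did a forecast from the structures alone say about the saddle point and the barrier, and what does the calculation give?

The forecaster could see the two drawn structures, the list of bonds that change, and the method that was going to be applied. It could see no energy, no distance and no bond order. The reactant is `O=[C:4](O)[O:6][N:7]=[CH2:2]` and the product is `O=[C:4](O)[CH2:2][N:7]=[O:6]`. In the reactant the carboxyl carbon C4 is held by the oxygen O6, which is bonded to N7, and N7 is doubly bonded to the methylene carbon C2. In the product C4 is attached to C2, and N7 carries a double bond to O6. Between the two pictures C4-C2 forms and C4-O6 breaks. As drawn, O6-N7 rises to a double bond and C2-N7 drops to a single bond. The four reacting atoms C4, O6, N7 and C2 make up a ring of four atoms at the transition state.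

The forecaster pictured C4 as a bridge between O6 and C2 inside that small ring. It reasoned that such a four-centre shift could not keep good orbital overlap on the breaking side and on the forming side at once. The forecaster thought that the carbonyl and hydroxyl groups on C4 would give some help but no real relief. It also reasoned that N7 would have to rehybridise (a mistake, as N7 has the same hybridisation in reactant and product and it is C2 that rehybridises) and that the carbon-nitrogen double bond would be given up. From this the forecaster concluded that the barrier should be that of a forbidden-type four-centre shift. On the energy balance the forecaster judged that the bonds lost and the bonds won should roughly cancel. A transition state of central character was therefore expected, with both C4-C2 and C4-O6 stretched. The forecaster held that the new carbon-carbon contact should be the more stretched of the two, since a carbon-carbon bond was thought to be the longer one when relaxed.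

Now the geometry of the saddle point. The calculation places C4-C2 at 2.03 Å and C4-O6 at 1.80 Å at the transition state. For what follows, the bond orders are of Wiberg's kind, in the IAO basis and the charges are IAO charges, at B3LYP-D3(BJ)/def2-SVP on the data set's geometries. The calculation gives C4-C2 with a bond order of 0.40 at the transition state and C4-O6 with a bond order of 0.48. The two bonds at N7 appear as O6-N7 with a bond order of 1.48 and C2-N7 with a bond order of 1.40. On how far each of the two bonds at C4 has come: C4-C2 has made 43% of its change in bond order, and C4-O6 has made 54% of its change in bond order. The calculation also gives a synchronicity of 0.88 at the transition state. The migrating carbon carries a charge of 0.55 e on C4 at the transition state, and its two partners carry a charge of -0.22 e on O6 and a charge of -0.30 e on C2.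

The energies come next, and for them the level is B3LYP-D3/TZVP in the gas phase and the energies are given in electronic energy, unless something else is named; a barrier is counted from the reactant as the data set optimised it on its own. The energies are the RGD1 data set's own, at B3LYP-D3/TZVP; the set assigned the saddle point to this reaction with a trained classifier and reports no path followed from it at a DFT level; bond orders and charges are ours, at B3LYP-D3(BJ)/def2-SVP on the data set's geometries. The calculation gives a 69.7 kcal/mol barrier in electronic energy at B3LYP-D3/TZVP in the gas phase (above the reactant as the data set optimised it on its own). For the balance between the two sides it gives a reaction energy of 15.0 kcal/mol in electronic energy at B3LYP-D3/TZVP in the gas phase (between the molecules of the two sides, each as the data set optimised it on its own). At this level the reaction is more uphill than the roughly even balance that the forecaster expected. The way back has a 54.7 kcal/mol reverse barrier in electronic energy at B3LYP-D3/TZVP in the gas phase (above the product as the data set optimised it on its own).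

The verdicts, guess by guess. On the character of the saddle point: the blind forecast that the transition state would be central holds: the saddle point is central. On the forming bond: the blind forecast of 2.15 Å for C4-C2 at the transition state came out 0.12 Å too long, which counts as a hit. On the breaking bond: the forecast of 1.95 Å for C4-O6 came out 0.15 Å too long, which counts as a hit. On the height of the barrier: the blind forecast of 45.0 kcal/mol for the barrier in electronic energy at B3LYP-D3/TZVP in the gas phase (above the reactant as the data set optimised it on its own) came out 24.7 kcal/mol too low.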